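Let us put both partners on the board and read what is drawn. The three-atom partner is `[CH:7]#[N+:8][NH-:5]`: C7 is a terminal carbon carrying one hydrogen, N8 in the middle bears the formal positive charge, and N5 at the other end carries one hydrogen and the formal negative charge. The alkene partner is `CC(C)/[CH:9]=[CH:6]/[N+](=O)[O-]`: C9 carries the isopropyl group, C6 carries the nitro group, and the two groups stand trans across the double bond. The product is `CC(C)[C@@H:9]1[CH:7]=[N:8][NH:5][C@H:6]1[N+](=O)[O-]`, a five-membered ring in which the isopropyl and nitro groups sit on neighbouring ring carbons.

Now the bookkeeping. C7-C9 forms, joining the carbon end of the three-atom partner to the isopropyl-bearing carbon. N5-C6 forms, joining the nitrogen end to the nitro-bearing carbon. C9-C6 drops to a single bond. C7-N8, drawn triple at the start, is drawn double in the ring. The reacting atoms C7, N8, N5, C6 and C9 make up a ring of five atoms at the transition state.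

So we write our questions in the corner of the board. How high is the climb? Where along the bond changes does the top lie? Does the path pass through any stop on the way? And how far has each of the two new bonds come at the places where we look?

We need conventions for what comes next. For the energies, what follows is electronic energy at B3LYP-D3(BJ)/def2-SVP in the gas phase wherever nothing else is named, with each barrier counted from the complex of the two partners. For the bonds, the bond orders are of Wiberg's kind, in the IAO basis.

We begin at the reactant end and look at the two gaps that have to close, carbon to carbon and nitrogen to carbon. In the calculation, at 3% of the stretch of the path in which the bonds change the electronic energy at B3LYP-D3(BJ)/def2-SVP in the gas phase is 4.4 kcal/mol above the complex of the two partners, with C7-C9 at 2.66 Å (bond order 0.07), N5-C6 at 2.77 Å (0.04).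

Next we ask for the top of the profile. The computed path places it plainly: the transition state comes at 33% of the stretch of the path in which the bonds change. Looking at the same two gaps there, we find that at 33% of the stretch of the path in which the bonds change the electronic energy at B3LYP-D3(BJ)/def2-SVP in the gas phase is 8.8 kcal/mol above the complex of the two partners, with C7-C9 at 2.21 Å (bond order 0.31), N5-C6 at 2.50 Å (0.18). As a verdict on its position, judged by how far the bond changes have come, the transition state is early. The climb itself comes out as an 8.8 kcal/mol barrier in electronic energy above the complex of the two partners at B3LYP-D3(BJ)/def2-SVP in the gas phase. On the same geometries, the second method returns a 9.6 kcal/mol barrier in electronic energy above the complex of the two partners at ωB97M-V/def2-TZVP//B3LYP-D3(BJ)/def2-SVP in the gas phase.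

What about a stop on the way? Here the path runs in one stage.

For each new bond we can also ask where its own midpoint lies. For the carbon-carbon bond, C7-C9 is half changed at 43% of the stretch of the path in which the bonds change. For the nitrogen-carbon bond, N5-C6 is half changed at 61% of that stretch.

What remains is the product end, where we look at the closed ring and its two new bonds once more: at 100% of the stretch of the path in which the bonds change the electronic energy at B3LYP-D3(BJ)/def2-SVP in the gas phase is 48.1 kcal/mol below the complex of the two partners, with C7-C9 at 1.53 Å (bond order 0.99), N5-C6 at 1.54 Å (0.95).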